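Which groups sit on or next to the reacting atoms of `CNC(=O)[C@H]1C[C@@:2]2(C(=O)OC)[CH:1]=[CH:9][C@@H:3]1[O:8][C:5]2=O>>CNC(=O)[C@H]1C[C:2](C(=O)OC)=[CH:1][CH:9]=[CH:3]1.O=[C:5]=[O:8]`? C2 is a quaternary carbon: it bears a methyl ester group and is bonded to C1, to C5 and to a ring methylene. C3 bears one hydrogen and is bonded to O8, to C9 and to a ring carbon that carries a methylamide group. C1 and C9 each bear one hydrogen.

As drawn, from left to right, this step is a retro-Diels-Alder loss of carbon dioxide from the bicyclic adduct of a 2-pyrone and an alkene.

How is the reactant built? C2 and C3 are its two bridgeheads, and three bridges of two atoms run between them. One is C1 and C9, joined by a double bond. One is C5 and O8, a lactone link with a carbonyl oxygen on C5. The third is the methylene and the carbon with the amide group.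

Which bonds change? Two bonds break: C2-C5 and C3-O8. O8-C5 rises to a double bond, and C5 now bears two doubly bonded oxygens. In the carbon ring, C2-C1 rises to a double bond, C9-C3 rises to a double bond, and C1-C9 drops to a single bond.

What is new in the products? The bicyclic frame is gone. In its place stands one six-membered ring, the cyclohexadiene `CNC(=O)[C@@H]1[CH:3]=[CH:9][CH:1]=[C:2](C(=O)OC)C1`, with the ester group on the alkene carbon C2 and a bare vinylic hydrogen on C3, beside free carbon dioxide `O=C=O`.

In this class one molecule passes through the saddle point; its barriers here are measured from the reactant at its lowest located minimum, at B3LYP-D3(BJ)/def2-SVP, on that level's own geometries and harmonic frequencies, the gas ideal at 1 atm, 298.15 K. The Gibbs free energy of activation is the electronic barrier plus the changes in zero-point energy and thermal enthalpy, plus the entropy term, which is minus the temperature times the change in entropy. A correction of -2.8 kcal/mol leads from this step's barrier of 28.9 kcal/mol in electronic energy to 26.1 kcal/mol in free energy. A lone molecule gives up neither its translation nor much of its rotation on the way up, so the entropy term stays small: -0.7 kcal/mol. Among 244 steps of this class the correction runs from -3.5 kcal/mol to -2.6 kcal/mol in four cases of five, with -3.0 kcal/mol as its median; the step told here lies inside that range. With only the electronic barrier of a further step in hand: take off 3.0 kcal/mol, keep 0.5 kcal/mol as margin; at least four of five counted steps lay inside. Here: 28.9 kcal/mol less 3.0 kcal/mol leaves 25.9 kcal/mol, against 26.1 kcal/mol computed: 0.2 kcal/mol apart, inside the margin. With the geometries unchanged, a better level, ωB97M-V/def2-TZVP, gives this step an electronic barrier of 36.2 kcal/mol.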